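Here is all the forecaster saw: `[C@H]12c3cc(OC)[c:6]([cH:3][c:8]3N3CCC[C@H]3[C@H]1CCN2c1ccc(OC)c(c1)O)[O:10][CH2:2][CH:7]=[CH2:4]>>c1(cc(c(cc1)OC)O)N1CC[C@@H]2[C@@H]3CCCN3[C:8]3[C@H:3]([C:6](C(=CC=3[C@H]12)OC)=[O:10])[CH2:4][CH:7]=[CH2:2]`. The reaction is the Claisen rearrangement of an allyl aryl ether. What comes to mind on seeing it? The forecaster reasoned that the benzene ring would be lost in the product, so the step should be clearly uphill.

Now read the drawing with me. In the reactant, O10 joins the ring carbon C6 to C2 of the allyl group, whose other end is C4. C3 is the ring carbon beside C6, and it bears one hydrogen. C8 is the ring carbon beside C3, and it bears a ring nitrogen. A methoxy group stands on the other ring carbon beside C6. In the product, C4-C3 forms and C2-O10 breaks. O10-C6 rises to a double bond, and so does C7-C2, while C4-C7 drops to a single bond.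

What would that ring nitrogen do? The forecaster reasoned that it would push electron density into the ring and make C3 somewhat more nucleophilic. It thought the methoxy group might donate a little as well. The forecaster judged that the fused framework would stay clear of the reacting atoms. It concluded that the barrier would lie slightly below that of a plain allyl aryl ether.

And the transition state? The forecaster pictured a somewhat dissociative arrangement with both partial bonds long. It expected the donor groups to stretch the carbon-oxygen bond a bit further. It reasoned that the carbon-carbon partial bond would be slightly longer than its carbon-oxygen partner.

Now you can turn to the calculation. The origin of both energies and geometries is OrbMol v2, which is a neural network potential. For all that comes next, the zero is the path's first minimum, with gas-phase electronic energy, except where stated.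

How high is the climb, then? The computation yields a 34.5 kcal/mol barrier. The blind forecast of 35.0 kcal/mol for the barrier came out 0.5 kcal/mol too high. Now compare the two sides of the step: here you have a 3.3 kcal/mol reaction energy, between the minima at either end. The barrier rests on one initial conformer.

What does the saddle point look like? GFN2-xTB yielded the Wiberg bond orders. Take the ring: you find a bond order of 1.22 for C6-C3 in the transition structure and a bond order of 1.19 for C3-C8. What about the carbon and oxygen of the carbonyl group in the product? The transition state has a bond order of 1.40 for O10-C6 at the transition state. In the allyl unit, the computed structure has a bond order of 1.44 for C7-C2 and a bond order of 1.47 for C4-C7.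

Which leaves the two bonds that form and break. At C4-C3, the product has C4-C3 of length 1.56 Å at the end of the path. The transition state has a bond order of 0.36 for C4-C3 in the transition structure and a C4-C3 distance of 2.14 Å in the transition state. The guess of 2.35 Å for C4-C3 ended up 0.21 Å too long.

And the bond to oxygen? The reactant has a C2-O10 distance of 1.43 Å in the path's first minimum. The transition state has a bond order of 0.38 for C2-O10 at the transition state and a C2-O10 distance of 1.99 Å at the saddle point. The guess of 2.15 Å for C2-O10 turned out 0.16 Å too long. The potential approximates ωB97M-V with def2-TZVPD. The energy of the saddle point was lowered by three tenths of a kcal/mol, to agree with DFT on similar steps.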